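`Cl[C:7]1=[CH:6][CH:2]=[CH:5]C1.C[CH:8]=[O:3]>>C[C@H:8]1[C@@:7]2(Cl)C[C@H:5]([CH:2]=[CH:6]2)[O:3]1`

`Cl[C:7]1=[CH:6][CH:2]=[CH:5]C1.FC(F)(F)[CH:8]=[O:3]>>FC(F)(F)[C@@H:8]1[C@:7]2(Cl)C[C@@H:5]([CH:2]=[CH:6]2)[O:3]1`

One class holds both reactions shown: taken from left to right as drawn, either one is a hetero-Diels-Alder reaction of a diene with a heterodienophile.

The single change between the two reactions is the group on C8: methyl in the methyl member, trifluoromethyl in the trifluoromethyl member. On the left-hand side of each stand two separate molecules. One is a five-membered carbon ring with chlorine on C7 and the double bonds C7-C6 and C2-C5. The other is an aldehyde, whose C8 carries one hydrogen and a double bond to O3: acetaldehyde in the methyl member, trifluoroacetaldehyde in the trifluoromethyl member. On the right-hand side of each stands one bicyclic molecule. It has two bonds that the left-hand side lacks: C7-C8 forms and C5-O3 forms, and a six-membered ring of C7, C8, O3, C5, C2 and C6 closes. No connection between two atoms is gone. C7-C6 drops to a single bond, C2-C5 drops to a single bond, C8-O3 drops to a single bond, and C6-C2 rises to a double bond. The changed group sits directly on C8, an atom whose bonds change: on the left-hand side on the carbon of the carbon-oxygen double bond, on the right-hand side on the ring carbon between C7 and O3.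

Only the level changes; the reaction energies stay electronic and in the gas phase; which member has the lower, that is the more negative, reaction energy is said only for differences above 1.0 kcal/mol; at neither level is a structure relaxed again: reactants and products stand as optimised at B3LYP-D3(BJ)/def2-SVP; one definition serves both members: right-hand side less left-hand side, taken between the separate, relaxed molecules of the two sides. The methyl member's reaction energy at B3LYP-D3(BJ)/def2-SVP amounts to -9.2 kcal/mol, the trifluoromethyl member's to -16.6 kcal/mol: the trifluoromethyl member is lower in reaction energy by 7.4 kcal/mol. The reaction energies at B3LYP-D3(BJ)/def2-TZVP are -2.9 kcal/mol (the methyl member) and -8.8 kcal/mol (the trifluoromethyl member), so that the trifluoromethyl member lies 5.9 kcal/mol lower. Run the trifluoromethyl member's reaction forwards and the methyl member's backwards, on paper: the energy of that exchange is the trifluoromethyl member's reaction energy less the methyl member's. As the level changes, the methyl member's reaction energy shifts by +6.3 kcal/mol, the trifluoromethyl member's by +7.8 kcal/mol; with its sign, the difference is -7.4 kcal/mol before and -5.9 kcal/mol after the change, 1.5 kcal/mol apart. In this class, where 527 pairs of 530 reactions are counted, by size, reaction energies shift by 6.7 kcal/mol in the median and differences change by 0.4 kcal/mol; eight in ten differences change by no more than 1.0 kcal/mol; of 381 pairs with a lower member at B3LYP-D3(BJ)/def2-SVP, that member is still the lower at B3LYP-D3(BJ)/def2-TZVP in 360, the other one in 2, and the call is too close in 19; this pair is part of that count. On a further pair from this class, take the difference at B3LYP-D3(BJ)/def2-TZVP to be its value at B3LYP-D3(BJ)/def2-SVP: within 1.0 kcal/mol of that value eight times out of ten; of the 381 ranked pairs the ranking survives in 360; the 0.4 kcal/mol of a difference compares with 6.7 kcal/mol for a reaction energy on its own: at least double; the 1.0 kcal/mol reflects how the differences scatter, not how accurate either level is. Carried over unchanged, this pair's difference would be off by 1.5 kcal/mol, outside the 1.0 kcal/mol allowed; the trifluoromethyl member stays the lower member, at B3LYP-D3(BJ)/def2-SVP and at B3LYP-D3(BJ)/def2-TZVP.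

How often such an estimate holds was counted on some computed cases of the class; for further cases it may hold less often.

The reaction energies are better taken from ωB97M-V/def2-TZVP, which on the same geometries gives -11.7 kcal/mol for the methyl member and -18.3 kcal/mol for the trifluoromethyl member.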